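`CC1(C)C[C@@H:2]2[CH:7]=[N:3][C@H:8]1[N:1]=[N:5]2>>CC1(C)C[CH:2]=[CH:7][N:3]=[CH:8]1.[N:5]#[N:1]`

`CC(=O)N(C)[C@]1(C)C[C@@H:2]2[CH:7]=[N:3][C@H:8]1[N:1]=[N:5]2>>CC(=O)N(C)[C@]1(C)C[CH:2]=[CH:7][N:3]=[CH:8]1.[N:5]#[N:1]`

The two reactions drawn here belong to one class: read from left to right, each is a retro-Diels-Alder loss of dinitrogen from the bridged adduct of an azine and an alkene or allene.

The methyl member and the acetyl(methyl)amino member share one bicyclic core. Bridgehead carbons C2 and C8 are joined by three bridges of two atoms each: N5 and N1, linked by a double bond; C7 and N3, also linked by a double bond; and a saturated pair of carbons, a methylene group on C2 and a quaternary carbon on C8. In both members, C2-N5 and N1-C8 break, and no new bond forms between separate atoms. N5-N1 rises to a triple bond, and this pair of atoms departs as dinitrogen. C2-C7 rises to a double bond, C8-N3 rises to a double bond, and N3-C7 drops to a single bond. The other product is a six-membered dihydropyridine ring made up of C2, C7, N3, C8 and the two saturated carbons. In the methyl member, the quaternary carbon bears two methyl groups. In the acetyl(methyl)amino member, the acetyl(methyl)amino group replaces one of them and is attached through its nitrogen. This quaternary carbon is bonded to C8, so the changed group stands next to an atom that loses a bond, and its nitrogen lies two bonds from C8.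

Electronic energy and the gas phase apply to every barrier here; for either member a barrier is the height above the reactant at its lowest located minimum; at 1.0 kcal/mol or less a gap counts as too close to call; the geometries come from B3LYP-D3(BJ)/def2-SVP for both levels.

At B3LYP-D3(BJ)/def2-SVP, the methyl member has a barrier of 7.5 kcal/mol and the acetyl(methyl)amino member one of 9.0 kcal/mol, a gap of 1.5 kcal/mol with the methyl member as the lower.

For the methyl member the barrier at B3LYP-D3(BJ)/def2-TZVP is 6.1 kcal/mol, for the acetyl(methyl)amino member it is 7.5 kcal/mol, a gap of 1.4 kcal/mol with the methyl member as the lower.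

The change from B3LYP-D3(BJ)/def2-SVP to B3LYP-D3(BJ)/def2-TZVP moves the methyl member's barrier by -1.4 kcal/mol and the acetyl(methyl)amino member's by -1.5 kcal/mol; the gap between the two, counted as the acetyl(methyl)amino member's barrier less the methyl member's, changes from +1.5 kcal/mol to +1.4 kcal/mol, by 0.1 kcal/mol.

With 416 pairs of 385 reactions of this class counted, barriers move by 1.3 kcal/mol in the median, gaps by 0.1 kcal/mol, each taken without its sign; in eight of ten pairs the gap moves by 0.3 kcal/mol at most; 71 of the pairs have a gap that is called at B3LYP-D3(BJ)/def2-SVP: at B3LYP-D3(BJ)/def2-TZVP the order is kept in 55 of these, turned round in none and too close to call in 16; the class's count takes in this pair too.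

When a further pair of the class is taken up, what the gap is at B3LYP-D3(BJ)/def2-SVP serves as the estimate at B3LYP-D3(BJ)/def2-TZVP, and eight of ten stay within 0.3 kcal/mol of that; a barrier by itself moves by 1.3 kcal/mol in the median, at least twice as far as a gap (0.1 kcal/mol); the 0.3 kcal/mol comes from the spread of the gaps' moves and says nothing of the error of either level.

For this pair the gap's move is 0.1 kcal/mol: within the 0.3 kcal/mol that covers eight cases of ten; the pair's order holds: the methyl member has the lower barrier at B3LYP-D3(BJ)/def2-SVP and at B3LYP-D3(BJ)/def2-TZVP.

How often such an estimate holds was counted on some computed cases of the class; for further cases it may hold less often.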